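I start from the drawing: `[N-:1]=[N+:9]=[O:7].Fc1ccc([C:5]#[CH:4])cc1>>Fc1ccc(-[c:5]2[o:7][n:9][n:1][cH:4]2)cc1`.

The forecaster thought nitrous oxide would be an exceptionally reluctant reactant. I pause on that thought and fix the step first.

The step drawn here, read from left to right, is a 1,3-dipolar cycloaddition of nitrous oxide to an alkyne.

Partner A is `[N-:1]=[N+:9]=[O:7]`, which bears N1, O7 and N9, and partner B is `[CH:4]#[C:5]c1ccc(F)cc1`, which bears C4 and C5.

I read the atoms one by one. N9 stands in the middle of the chain, with O7 at one end and N1 at the other. C4 carries the hydrogen. C5 carries the fluorophenyl ring. Two bonds form: O7-C5 and N1-C4. The product ring has five atoms: C5, O7, N9, N1 and C4.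

Now I retrace the forecaster's path. It reasoned that bending nitrous oxide into shape for the ring would cost a great deal of energy. It thought the frontier orbitals of nitrous oxide would be low-lying and contracted. The forecaster reasoned that the alkyne would be a poor match too since its triple bond would be stiff. It argued that a bimolecular step in the gas phase would give up translational and rotational freedom. The forecaster concluded that all these costs would land on the barrier in free energy.

Next, the contacts. The forecaster reasoned that the occupied orbital of the alkyne would donate into the empty orbital of nitrous oxide. It expected that empty orbital to be concentrated on N1. It judged oxygen to be the less reactive end. The forecaster expected the O7-C5 contact to stay longer than the N1-C4 contact.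

Last, the position on the path. The forecaster argued that the transition state should sit near the middle since the climb would be hard and the product ring would gain little stabilization.

Now I go to the calculation, one item at a time. The path has a single stage. The saddle point has a single imaginary frequency of 496i cm-1.

I take the oxygen contact. The optimised structure has O7-C5 at 2.22 Å at the transition state. The forecast of 2.40 Å for O7-C5 was 0.18 Å too long.

Then the nitrogen contact. Here the same structure has N1-C4 at 1.99 Å. The forecast of 2.05 Å for N1-C4 was 0.06 Å too long, which counts as a hit.

Lengths alone will not place the saddle point, so I need electronic measures. The charges are IAO charges and the bond orders are of Wiberg's kind, in the IAO basis, at B3LYP-D3(BJ)/def2-SVP. For C4 I have -0.23 e on C4 at the reactant end of the path and -0.20 e on C4 at the transition state. For C5 I have -0.03 e on C5 at the reactant end of the path and 0.02 e on C5 at the transition state.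

On to the bonds themselves. The new contacts show an O7-C5 bond order of 0.24 and an N1-C4 bond order of 0.40. Inside the partners I find an O7-N9 bond order of 1.44, an N9-N1 bond order of 2.11 and a C5-C4 bond order of 2.42.

What about the sequence? Along the path N1-C4 changes before O7-C5. I check the motion over the saddle point. Of the stretching of the two forming bonds in the imaginary mode, N1-C4 makes up 68%. The calculation also assigns a synchronicity of 0.79 at the transition state.

How far along is the path here? O7-C5 has made 21% of its change in bond order at the transition state. N1-C4 has made 32% of its change in bond order. The two forming bonds have made 26% of their change in bond order on average. The blind forecast that the transition state would be central does not hold: the transition state is early.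

Now I need energies. Unless the sentence names something else, read every energy as free energy (low modes after Grimme, 1 atm) at ωB97M-V/def2-TZVP on geometries from B3LYP-D3(BJ)/def2-SVP in the gas phase and every barrier as measured from the separated molecules.

I begin with the distortion of each partner. The electronic distortion energy of partner A at B3LYP-D3(BJ)/def2-SVP in the gas phase, 29.4 kcal/mol, is larger than that of partner B, 9.4 kcal/mol. I commit to the whole balance next. The 29.4 kcal/mol of electronic energy to distort partner A, the 9.4 kcal/mol of electronic energy to distort partner B and the electronic interaction energy of -15.6 kcal/mol between them add up to the barrier of 23.2 kcal/mol in electronic energy above the separated molecules at B3LYP-D3(BJ)/def2-SVP in the gas phase.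

Solvent is the next question. Going from the gas phase to a conductor-like polarizable continuum model of acetonitrile at B3LYP-D3(BJ)/def2-SVP, in electronic energy, raises the barrier, counted from the separated molecules, by 1.7 kcal/mol. The second model of that solvent comes next: going from the gas phase to the SMD (solvation model based on density) continuum model of acetonitrile at B3LYP-D3(BJ)/def2-SVP, in electronic energy, moves the barrier, counted from the separated molecules, by 0.6 kcal/mol: the two values count as about the same.

The product side comes with a reaction energy of -31.3 kcal/mol at ωB97M-V/def2-TZVP//B3LYP-D3(BJ)/def2-SVP in the gas phase, in free energy (low modes after Grimme, 1 atm), between the separate, relaxed molecules of the two sides.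

One question remains: how high is the climb in free energy? Keeping the structures of the saddle point and of the minima on both sides as B3LYP-D3(BJ)/def2-SVP gave them, the barrier in free energy (low modes after Grimme, 1 atm) above the separated molecules in the gas phase is 34.2 kcal/mol at B3LYP-D3(BJ)/def2-SVP, 36.2 kcal/mol at B3LYP/6-31G(d), 40.2 kcal/mol at M06-2X/6-311+G(d,p), 38.0 kcal/mol at M06-2X/6-31G(d) and 40.0 kcal/mol at ωB97M-V/def2-TZVP. The blind forecast of 43.0 kcal/mol for the barrier in free energy (low modes after Grimme, 1 atm) above the separated molecules at ωB97M-V/def2-TZVP//B3LYP-D3(BJ)/def2-SVP in the gas phase was 3.0 kcal/mol too high.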